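`C[C:8]1=[CH:3][C@@H:2](C)[N:5]=[N:4][CH2:7]1`

A methyl group sits on C2, and C2 is bonded to N5. A second methyl group sits on C8. C7, bonded to N4, is a bare methylene with two hydrogens. C3 carries one hydrogen. C8 stands next to C7, and C3 stands next to C2. The ring's carbon-carbon double bond runs between C3 and C8, and N4 and N5 are joined by a double bond too. The ring has six atoms. So the two carbons bonded to nitrogen differ: C2 has a methyl group and C7 has none.

Now the step as drawn: `C[C:8]1=[CH:3][C@@H:2](C)[N:5]=[N:4][CH2:7]1>>C[C:8](/[CH:3]=[CH:2]/C)=[CH2:7].[N:5]#[N:4]`.

The step drawn here, read from left to right, is a retro-Diels-Alder loss of dinitrogen from a 3,6-dihydropyridazine to a diene.

I read off what must change. C2-N5 breaks. C7-N4 breaks. C2-C3 rises to a double bond. C8-C7 rises to a double bond. C3-C8 drops to a single bond. N4-N5 goes from a double bond to a triple bond. Two molecules come out: the diene `C=C(C)/C=C/C` and dinitrogen, `N#N`.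

That leaves me four things to settle. How many stages? Which carbon-nitrogen bond goes ahead? Where is the transition state? How high is it?

I take the forecaster's reasoning next. The forecaster reasoned that electrons moving around the ring should pass through one concerted transition state. It concluded that the path would run in one stage, with no intermediate. The forecaster argued that a breaking bond at C2 would leave radical character on a more substituted carbon. That carbon should carry such character better than the methylene C7. It expected C2-N5 to be the longer bond at the transition state and to break ahead of C7-N4. The forecaster reasoned that dinitrogen and a conjugated diene would be very stable products. It inferred a strongly exothermic step and expected a central transition state. The forecaster reasoned that the alkyl groups should lower the barrier somewhat relative to the bare ring.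

Now I follow the path from the reactant end. Energies are given in electronic energy at B3LYP-D3(BJ)/def2-SVP in the gas phase, unless something else is named, and a barrier is counted from the minimum at the reactant end of the path. For the bonds I watch, the bond orders are of Wiberg's kind, in the IAO basis.

I pick a point on the climb and look at the two carbon-nitrogen bonds there. At 24% of the stretch of the path in which the bonds change the electronic energy at B3LYP-D3(BJ)/def2-SVP in the gas phase is 9.5 kcal/mol above the minimum at the reactant end of the path, with C2-N5 at 1.82 Å (bond order 0.62), C7-N4 at 1.78 Å (0.66).

Next I ask where the saddle point lies. The transition state comes at 28% of the stretch of the path in which the bonds change. On position: the blind forecast that the transition state would be central does not hold: judged by how far the bond changes have come, the transition state is early.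

How high is that saddle point? The calculation gives a barrier in electronic energy above the minimum at the reactant end of the path at B3LYP-D3(BJ)/def2-SVP in the gas phase that comes to 9.8 kcal/mol. Beside it stands a barrier in electronic energy above the minimum at the reactant end of the path at ωB97M-V/def2-TZVP//B3LYP-D3(BJ)/def2-SVP in the gas phase that comes to 13.3 kcal/mol. The blind forecast of 28.0 kcal/mol for the barrier in electronic energy above the minimum at the reactant end of the path at B3LYP-D3(BJ)/def2-SVP in the gas phase was 18.2 kcal/mol too high.

Now the pair of breaking bonds. Do they part one after the other? At the transition state, C2-N5 and C7-N4 are about equally far along. I follow each bond along the stretch as well. C2-N5 is half changed at 34% of the stretch of the path in which the bonds change, and C7-N4 is half changed at 36% of that stretch. Turning to the sequence, the blind forecast that C2-N5 would change before C7-N4 along the path does not hold: along the path C2-N5 and C7-N4 change together.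

How many stages does the path have? The forecast that the path would run in one stage holds: the path runs in one stage.

I go past the saddle point now, toward the far side of the stretch, and I look at the same two bonds there. At 99% of the stretch of the path in which the bonds change the electronic energy at B3LYP-D3(BJ)/def2-SVP in the gas phase is 20.4 kcal/mol below the minimum at the reactant end of the path, with C2-N5 at 2.50 Å (bond order 0.05), C7-N4 at 2.56 Å (0.05).

The point at 99% of that stretch is not the path's end: its energy stands 10.5 kcal/mol above the minimum at the product end of the path. The step has a reaction energy of -30.9 kcal/mol in electronic energy between the minima at the two ends of the path at B3LYP-D3(BJ)/def2-SVP in the gas phase.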